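`CC(=O)c1ccc(/[N:3]=[C:9](\C)[O:4][C:5](C)=O)cc1`

N3-C5 has to be made and O4-C5 has to be broken, in the reaction drawn as `CC(=O)c1ccc(/[N:3]=[C:9](\C)[O:4][C:5](C)=O)cc1>>CC(=O)c1ccc([N:3]([C:5](C)=O)[C:9](C)=[O:4])cc1`. The step drawn here, read from left to right, is a Mumm rearrangement.

On the left-hand side stands an isoimide. Its nitrogen, N3, carries a benzene ring, and that ring has an acetyl group on the carbon para to N3. N3 is joined by a double bond to C9. C9 also bears a methyl group and the oxygen O4. O4 links C9 to C5, the carbonyl carbon of a second acetyl group, and C5 has a methyl group and a doubly bonded oxygen of its own. N3 has two neighbours here, the ring carbon and C9.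

On the right-hand side stands an imide, an isomer of the left-hand molecule: one molecule goes in, one comes out, and no atom is gained or lost. N3 now has three neighbours, the ring carbon, C5 and C9, each held by a single bond. C5 and C9 are both carbonyl carbons, each with a methyl group.

N3-C5 is the new bond, and O4-C5 is lost. N3 and O4 are both attached to C9, so C5 passes between two atoms on one and the same carbon. O4 is now bonded to C9 alone: C9-O4 rises to a double bond, and C9-N3 drops to a single bond. The left-hand drawing holds two carbonyl groups, the ring ketone and the one at C5; the right-hand drawing holds three, the ring ketone and those at C5 and C9.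

Both levels are run on one set of geometries, from B3LYP-D3(BJ)/def2-SVP; all energies are electronic energies in the gas phase; a reaction energy is the difference between the reactant and the product, each at its lowest located minimum. From B3LYP-D3(BJ)/def2-SVP to ωB97M-V/def2-TZVP this step's reaction energy goes from -13.0 kcal/mol to -10.9 kcal/mol; that is a shift of +2.1 kcal/mol. Over 147 counted steps of this class, the same change of level shifts the reaction energy by +2.3 kcal/mol in the median, by +1.5 kcal/mol to +3.1 kcal/mol in eight of ten; among those counted, this step lies inside that span. With a further step of this class in hand, the class's rule gives that step's reaction energy at ωB97M-V/def2-TZVP as the one at B3LYP-D3(BJ)/def2-SVP plus 2.3 kcal/mol, allowing 0.8 kcal/mol, that span's farthest reach from its median; it is the shift's spread that the margin measures: how near either level comes to the true value is another matter. For this step the rule yields -13.0 kcal/mol plus 2.3 kcal/mol, that is -10.7 kcal/mol, where ωB97M-V/def2-TZVP gives -10.9 kcal/mol, a gap of 0.2 kcal/mol, inside the margin.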